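Question: for the step `c1ccc([N-:1][N+:7]#[CH:2])cc1.CO[CH:5]=[CH2:3]>>CO[C@H:5]1[N:1](c2ccccc2)[N:7]=[CH:2][CH2:3]1`, how high is the barrier, how long are the two forming bonds at the transition state, and where on the path does that transition state lie?

The forecaster could see the structures and the bonds that change, and it could see no number from the calculation. The step drawn here, read from left to right, is a 1,3-dipolar cycloaddition of a nitrile imine to an alkene. Partner A is `[CH:2]#[N+:7][N-:1]c1ccccc1`, which bears N1, C2 and N7, and partner B is `[CH2:3]=[CH:5]OC`, which bears C3 and C5. In partner A, N1 carries the phenyl group and the formal negative charge, while N7 carries the formal positive charge and is triple-bonded to C2. In partner B the double bond joins C3 and C5, and C5 carries the methoxy group. Two bonds form, C2-C3 and N1-C5, while C2-N7 drops to a double bond and C3-C5 drops to a single bond. The drawn product holds a ring of five atoms: N1, N7, C2, C3 and C5.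

The forecaster reasoned that the methoxy group would push electron density onto C3 and make it the nucleophilic end of the alkene. It expected C2 to be the electrophilic end of the dipole, with the excess charge on N1. The forecaster concluded that C3 would pair with C2 and that N1-C5 would lag. At the saddle point, C2-C3 should be the shorter of the two contacts and N1-C5 the longer. The forecaster pictured a compact, high-energy dipole with a small orbital gap to the alkene. The methoxy group should raise the donor orbital of the alkene and bring the barrier down, while bending the linear dipole would cost energy. The forecaster argued that forming two new bonds and a ring would release a great deal of energy, so the transition state should come early.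

The geometry of the saddle point comes first. The optimised structure has a C2-C3 distance of 2.30 Å at the transition state. The forecast of 2.15 Å for C2-C3 proved 0.15 Å too short, which counts as a hit. On the nitrogen side, the calculation places an N1-C5 distance of 2.62 Å. The forecast of 2.55 Å for N1-C5 proved 0.07 Å too short, which counts as a hit. Against these stand a C2-C3 distance of 1.51 Å at the product end of the path and an N1-C5 distance of 1.46 Å.

How far have the forming bonds come at that point? By bond order is meant the Wiberg bond order in the IAO basis, by charge the IAO charge, at B3LYP-D3(BJ)/def2-SVP. The forming bonds appear as C2-C3 with a bond order of 0.26 at the transition state and N1-C5 with a bond order of 0.12. The bonds present in the partners appear as C2-N7 with a bond order of 2.09, C3-C5 with a bond order of 1.62 and N7-N1 with a bond order of 1.42. C2-C3 has made 25% of its change in bond order, and N1-C5 has made 13% of its change in bond order. On average the two forming bonds stand at 19% of their change in bond order. The blind forecast that the transition state would be early holds: the saddle point is early. Along the path the bonds change in one stage.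

Now the frontier orbitals of the two partners. The gap from the HOMO of partner A to the LUMO of partner B at B3LYP-D3(BJ)/def2-SVP, 6.8 eV, is larger than the gap from the HOMO of partner B to the LUMO of partner A at B3LYP-D3(BJ)/def2-SVP, 4.8 eV. Across the pair, partner A has taken up 0.09 e of charge at the transition state, and partner B has given up 0.09 e of charge at the transition state.

The energy comes next. Here the level is ωB97X-D/def2-TZVP//B3LYP-D3(BJ)/def2-SVP in the gas phase, energies are told in electronic energy and a barrier is measured from the separated molecules, save where something else is named. Reaching the saddle point means deforming both molecules, and the electronic distortion energy of partner A at B3LYP-D3(BJ)/def2-SVP in the gas phase, 11.3 kcal/mol, is larger than that of partner B, 2.8 kcal/mol. Against that stands an electronic interaction energy of -10.5 kcal/mol between the two distorted partners at the transition state at B3LYP-D3(BJ)/def2-SVP in the gas phase. The 11.3 kcal/mol of electronic energy to distort partner A, the 2.8 kcal/mol of electronic energy to distort partner B and the electronic interaction energy of -10.5 kcal/mol between them add up to the barrier of 3.6 kcal/mol in electronic energy above the separated molecules at B3LYP-D3(BJ)/def2-SVP in the gas phase. The step as a whole comes to a -67.1 kcal/mol reaction energy between the separate, relaxed molecules of the two sides, in electronic energy at ωB97X-D/def2-TZVP//B3LYP-D3(BJ)/def2-SVP in the gas phase. The climb itself comes out as an 8.8 kcal/mol barrier above the separated molecules, in electronic energy at ωB97X-D/def2-TZVP//B3LYP-D3(BJ)/def2-SVP in the gas phase. The blind forecast of 10.5 kcal/mol for the barrier in electronic energy above the separated molecules at ωB97X-D/def2-TZVP//B3LYP-D3(BJ)/def2-SVP in the gas phase proved 1.7 kcal/mol too high, which counts as a hit.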